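`CC[n:6]1[n:2][c:7](-c2ccccn2)[o:5][c:1]1=O`

Notes to self on this one: an ethyl group sits on N6 and a pyridyl group sits on C7 in `CC[n:6]1[n:2][c:7](-c2ccccn2)[o:5][c:1]1=O>>CC[N-:6][N+:2]#[C:7]c1ccccn1.O=[C:1]=[O:5]`. The ethyl group is bonded to N6 through its methylene end. The pyridyl group is bonded to C7 through the ring carbon next to the pyridine nitrogen. The reactant's central ring has five atoms: two nitrogens next to each other, two carbons and one oxygen. Going round it once: N6 is bonded to N2, N2 is double-bonded to C7, C7 is bonded to O5, O5 is bonded to C1, and C1 closes back onto N6. C1 is a carbonyl carbon, with its second oxygen outside the ring. Nothing comes in from outside here: one molecule goes to two. Two bonds break in this step, C7-O5 and N6-C1, and the ring comes apart. One fragment is carbon dioxide, built from C1, O5 and the carbonyl oxygen, and C1-O5 rises to a double bond. In the other fragment, an open chain, C7-N2 rises to a triple bond, N2 bears a formal positive charge and N6 a formal negative charge.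

We have computed 47 reactions of this reaction's class ourselves and counted them into a card (the numbers of one class's reactions, counted together); as drawn, each of them is a loss of carbon dioxide from a 1,3,4-oxadiazol-2(3H)-one to a nitrile imine; they all start from a 3-methyl-1,3,4-oxadiazol-2-one with an aryl or hetaryl group at position 5, a 3-ethyl-1,3,4-oxadiazol-2-one with an aryl or hetaryl group at position 5, or a 5-methyl-1,3,4-oxadiazol-2-one with an aryl or hetaryl group on nitrogen 3. Energies are electronic energies at ωB97M-V/def2-TZVP//B3LYP-D3(BJ)/def2-SVP in the gas phase; a barrier counts from the minimum at the reactant end of the path. Eight of ten barriers of the card lie between 58.5 kcal/mol and 62.3 kcal/mol; the median is 60.2 kcal/mol. With each member left out in turn, the median of the others misses its barrier by 1.3 kcal/mol on the mean and comes within two kcal/mol for 79% of them. For this reaction the estimate, the median of the other members, is 60.2 kcal/mol. This reaction's own calculation finds a barrier of 59.4 kcal/mol. This reaction's barrier falls inside the span of eight of ten of the card's barriers. At 0.8 kcal/mol too high, the estimate's miss is smaller than the card's mean error of 1.3 kcal/mol. At the saddle point, eight of ten of the card's reactions show C7-O5 at 2.28 Å to 2.48 Å; estimate 2.46 Å, calculation 2.46 Å; eight of ten of the card's reactions show N6-C1 at 1.66 Å to 1.77 Å; estimate 1.68 Å, calculation 1.65 Å.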